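What does the transition state of this one step look like, and how high does it stand? The reaction as drawn is `n1c(N)nc(OCC)c2c1[n:2]cc(-c1ccc(cc1)CC)n2.[Br:7][CH2:5]C=C>>C=C[CH2:5][n+:2]1cc(-c2ccc(CC)cc2)nc2c1nc(N)nc2OCC.[Br-:7]`. As drawn, the step is a displacement of halide from an alkyl halide by a pyridine-type ring nitrogen. Two bonds are at stake: N2-C5 forms and C5-Br7 breaks. N2 belongs to a six-membered ring of the substrate, and that ring is fused to a second six-membered ring. Its two neighbours are a fusion carbon and a ring carbon that bears one hydrogen. The ethylphenyl group stands on the next ring carbon beyond that one, and the ethoxy and amino groups stand on the other ring. C5 is the methylene carbon of the allyl bromide, bonded to bromine and to the vinyl group. In the product N2 carries a formal positive charge, and bromine appears as the bromide anion. Both reactants are neutral, so the two products carry opposite charges.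

How long are the two changing bonds at the saddle point? The saddle point shows an N2-C5 distance of 1.89 Å and C5-Br7 at 2.61 Å at the saddle. Beside these stand a C5-Br7 distance of 1.96 Å at the path's reactant end and an N2-C5 distance of 1.48 Å at the end of the path. For what follows, GFN2-xTB yielded both the charges and the Wiberg bond orders. What bond orders go with the two distances at the transition state? The calculation finds a bond order of 0.47 for N2-C5 at the saddle point and a bond order of 0.32 for C5-Br7. Which partner supplies electrons to the other? The substrate has given up charge at the saddle point, and the allyl bromide has taken up charge at the transition state.

How high, then, is this transition state? The energy below uses the setting: gas-phase free energy (1 atm, 298 K, low modes treated after Grimme), with barriers measured from the separated molecules, where nothing else is named. The structures and energies are those of OrbMol v2, which is a neural network potential. For this step the calculation arrives at a barrier of 39.4 kcal/mol. The path was followed from one starting conformer. The potential was fitted to ωB97M-V with def2-TZVPD.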